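How far along its path does the saddle point of this step lie, and does the step go with the others of its class?

Begin with the drawing: `c1coc([C:5]#[N+:3][N-:7][CH:1]=[CH2:2])n1>>c1coc([C:5]2=[N:3][N:7]=[CH:1][CH2:2]2)n1`. On the left, C5 carries an oxazole ring, attached through the ring carbon that stands between the ring oxygen and the ring nitrogen. That ring is the only group in the molecule beyond the reacting chain. C5 is triple-bonded to N3, which carries the formal positive charge. N3 is singly bonded to N7, which carries the formal negative charge. N7 is bonded in turn to C1, a vinyl carbon with one hydrogen, and C1 is double-bonded to C2, a terminal methylene carbon with two hydrogens. Neither nitrogen bears a substituent of its own, and C1 and C2 bear only hydrogen beyond the bonds of the chain.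

The step drawn here, read from left to right, is a 1,5-electrocyclisation of an N-vinyl nitrile imine.

Now walk along the chain. There are five reacting atoms in a row: C5, N3, N7, C1 and C2. The two ends of that row are C5 and C2, and these are the atoms that join. C5-C2 forms, and it is the one new bond of the step. No bond breaks outright in the drawing; the other changes are changes of bond order. C1-C2 drops to a single bond, and N7-C1 rises to a double bond. C5-N3 stands as a triple bond on the left and as a double bond on the right. N7-N3 is drawn as a single bond on both sides.

The product, `[CH:1]1=[N:7][N:3]=[C:5](c2ncco2)[CH2:2]1`, is a five-membered ring of three carbons and two adjacent nitrogens, and it has no formal charges. C2 keeps its two hydrogens and now stands between C1 and C5 as the ring's methylene carbon. C1 keeps its one hydrogen. C5 keeps the oxazole ring, and none of the bonds of that ring stands among those that change.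

Counted from the minimum at the reactant end of the path, the energies are electronic, at B3LYP-D3(BJ)/def2-SVP in the gas phase; how far a bond has come is measured by the share made of its change in Wiberg bond order from end to end of the path. 17.4 kcal/mol is the barrier, -41.2 kcal/mol the reaction energy. The saddle point in numbers: C5-C2 2.38 Å (bond order 0.33). The 104 steps of its class, computed alike, have a median of 26% for how far the forming bond has come at the saddle point, and eight of ten lie between 25% and 28%; here it is 26%: this step lies at that median. These steps split at their median reaction energy, -39.9 kcal/mol: the more downhill half has its saddle points at a median of 26%, the other half at 27%: within a point of each other: in this class the two halves do not part; this step is of the more downhill half. Its class beside two others computed alike, in the order of their median reaction energies; each gives that median and the median of how far the bonds have come at the saddle points: this step's class, 104 steps: -39.9 kcal/mol, 26%; a rearrangement of an isocyanide to a nitrile, 195 steps: -19.3 kcal/mol, 61%; a four-centre beta-elimination of a 2-substituted ethylsilane, 81 steps: -6.6 kcal/mol, 54%. A next step of this step's class has 2 points to allow for around the class's median: eight of ten or more of its steps keep within that. With the geometries unchanged, a better level, ωB97M-V/def2-TZVP, gives this step a reaction energy of -53.6 kcal/mol. ωB97M-V/def2-TZVP also gives this step a barrier of 13.2 kcal/mol, though there it is not clearly the better level. At ωB97M-V/def2-TZVP the median reaction energy for this step's class would be about -51 kcal/mol in place of -39.9 kcal/mol.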